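`CCC(=O)[C:1](=[CH2:2])[CH2:3][N+:9](C)(C)[O-:5]>>CCC(=O)[C:1]([CH2:2][O:5][N:9](C)C)=[CH2:3]`

`CCO[C:1](=[CH2:2])[CH2:3][N+:9](C)(C)[O-:5]>>CCO[C:1]([CH2:2][O:5][N:9](C)C)=[CH2:3]`

The two reactions drawn here belong to one class: read from left to right, each is a [2,3]-Meisenheimer rearrangement of an allylic amine oxide.

The single change between the two structures stands on C1: the propanoyl member carries a propanoyl group there, bonded through its carbonyl carbon, and the ethoxy member carries an ethoxy group, bonded through its oxygen. The rest of the two reactants is identical. C1 is double-bonded to the terminal methylene carbon C2 and single-bonded to the methylene carbon C3, and C3 is bonded to N9. This nitrogen bears two methyl groups and the oxygen O5, with a formal positive charge on N9 and a formal negative charge on O5. In both reactions C2-O5 forms and C3-N9 breaks. C1-C2 drops to a single bond, and C1-C3 rises to a double bond. C1 keeps its three neighbours and stands next to both C2 and C3, the atoms at which a bond forms and a bond breaks. Each product is neutral, with C2 joined through O5 to N9, which keeps its two methyl groups, and with C3 as the new terminal methylene carbon. The product of the propanoyl member is a ketone, and that of the ethoxy member is an enol ether.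

Gaps of 1.0 kcal/mol or less are left uncalled; no structure is optimised anew in the solvent model: the geometries are the gas-phase ones; for either member a barrier is the height above the reactant at its lowest located minimum; all barriers here are electronic energies from one level, B3LYP-D3(BJ)/def2-SVP. The propanoyl member's barrier stands at 10.0 kcal/mol and the ethoxy member's at 14.8 kcal/mol in the gas phase: the propanoyl member has the lower barrier, by 4.8 kcal/mol. In a conductor-like polarizable continuum model of acetonitrile the barrier is 14.2 kcal/mol for the propanoyl member and 21.5 kcal/mol for the ethoxy member; between the two lies a gap of 7.3 kcal/mol, the propanoyl member being the lower. With the change of medium the propanoyl member's barrier moves by +4.2 kcal/mol and the ethoxy member's by +6.7 kcal/mol; with its sign, as the ethoxy member's barrier less the propanoyl member's, the gap reads +4.8 kcal/mol and then +7.3 kcal/mol: a move of 2.5 kcal/mol. Among 196 counted pairs that 103 reactions of the class form, by size, the median move is 4.2 kcal/mol for a barrier and 0.8 kcal/mol for a gap, and eight gaps of ten move by 1.4 kcal/mol or less; 110 of the pairs have a gap that is called in the gas phase: in the conductor-like model of acetonitrile the order is kept in 99 of these, turned round in none and too close to call in 11; the class's count takes in this pair too. If a further pair of this class is in question, take the gap in the gas phase as the estimate of the gap in the conductor-like model of acetonitrile, usually to within 1.4 kcal/mol; the barriers themselves move at least twice as far: 4.2 kcal/mol in the median against 0.8 kcal/mol; how true the continuum model is lies outside these numbers. This pair's gap moves by 2.5 kcal/mol, beyond the allowance of 1.4 kcal/mol; the propanoyl member has the lower barrier in the gas phase and in the conductor-like model of acetonitrile alike: the order holds.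

How often such an estimate holds was counted on some computed cases of the class; for further cases it may hold less often.

With the geometries unchanged, a better level, ωB97M-V/def2-TZVP, gives gas-phase barriers of 17.3 kcal/mol for the propanoyl member and 28.3 kcal/mol for the ethoxy member.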